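`O=[CH:2]CC(O)(O)[CH:8]=[O:4]`

Student: What does the transition state of this ring closure look like, and how high does it lie?

Tutor: Start with what a forecaster thought on seeing only the structures. The forecaster reasoned that a hydrogen passed from carbon to oxygen across so tight an arrangement could not travel in a straight line. It reasoned that both bonds to H2 would therefore be badly stretched at the saddle point. The forecaster argued that the two carbonyl carbons would both be electrophilic partners, so that joining them should be costly. The small ring being made was expected to add to the cost. With no base or solvent to carry the proton in separate steps, the forecaster concluded that only the direct route would be open and that its barrier should be high. The forecaster judged the exchange of bonds to be about even in energy, and it thought that the ring would push the product somewhat up. From this it reasoned that the saddle point should lie midway along the path. The hydrogen was expected to be shared about equally between C2 and O4.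

Now the structures themselves. The reactant `O=[CH:2]CC(O)(O)[CH:8]=[O:4]` carries two aldehyde groups, linked through a methylene carbon and a carbon bearing two hydroxyl groups. In the product `O=[C:2]1CC(O)(O)[CH:8]1[OH:4]` a ring of four carbons has closed. To get there, C8-C2 forms, O4-H2 forms, and C2-H2 breaks. At the saddle point the reacting atoms C2, H2, O4 and C8 make a ring of four atoms.

Take the hydrogen on its way to oxygen. The optimised saddle point has O4-H2 at 1.34 Å at the transition state, against O4-H2 at 0.97 Å at the product end of the path. On that distance, the blind forecast of 1.35 Å for O4-H2 at the transition state came out 0.01 Å too long, which counts as a hit. Next comes the bond that H2 leaves: the reactant has C2-H2 at 1.12 Å at the reactant end of the path, and the saddle point has C2-H2 at 1.71 Å at the transition state. The forecast of 1.35 Å for C2-H2 came out 0.36 Å too short. The carbon pair stands with C8-C2 at 2.00 Å, and the motion across the saddle point has a single imaginary frequency of 1817i cm-1.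

How far has each bond come? A word on definitions: charges are IAO charges and bond orders are Wiberg bond orders in the IAO basis, at B3LYP-D3(BJ)/def2-SVP. By that count, C2-H2 stands at 86% of its change in bond order at the transition state, while C8-C2 stands at 40% of its change in bond order. For the bond to oxygen, O4-H2 stands at 29% of its change in bond order. In the calculation, on average the three forming and breaking bonds stand at 51% of their change in bond order. As to where the saddle point lies on the path, the blind forecast that the transition state would be central holds: this is a central transition state.

That leaves the height. The convention for the energies: barriers are counted from the minimum at the reactant end of the path; unless something else is named they are given in electronic energy, in the gas phase, at ωB97M-V/def2-TZVP//B3LYP-D3(BJ)/def2-SVP. The two ends of the path are separated by a 4.3 kcal/mol reaction energy in electronic energy between the minima at the two ends of the path at ωB97M-V/def2-TZVP//B3LYP-D3(BJ)/def2-SVP in the gas phase. The climb to the saddle point is a barrier in electronic energy above the minimum at the reactant end of the path at ωB97M-V/def2-TZVP//B3LYP-D3(BJ)/def2-SVP in the gas phase that comes to 83.8 kcal/mol. Concerning that height, the blind forecast of 60.0 kcal/mol for the barrier in electronic energy above the minimum at the reactant end of the path at ωB97M-V/def2-TZVP//B3LYP-D3(BJ)/def2-SVP in the gas phase came out 23.8 kcal/mol too low.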